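`[H]/N=[CH:2]/[O:7][C:8](N)=[C:5](C)C`

With C5-C2 to be made and C2-O7 to be broken in `[H]/N=[CH:2]/[O:7][C:8](N)=[C:5](C)C>>[H]/N=[CH:2]/[C:5](C)(C)[C:8](N)=[O:7]`, how high is the barrier of this step, and what allowance does a next step of its kind need?

A carbon-carbon bond forms, a carbon-oxygen bond breaks, a carbon-oxygen single bond becomes a double bond and a carbon-carbon double bond becomes a single bond: this pattern the step shares with the other members of its class, steps that start from one molecule, all from a public data set, all recomputed alike. For the class it counts which bonds change and which of them share an atom, nothing else in the molecule; no member has more than 10 non-hydrogen atoms.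

Take the reactant, one open-chain molecule, and begin at O7, which stands between two carbons. On one side lies C2, which bears one hydrogen and a double bond to a nitrogen, and that nitrogen bears a hydrogen of its own. On the other side lies C8, which bears an amino group and is joined by a double bond to C5. C5 carries two methyl groups and no hydrogen. In this step C2 passes from O7 to C5, while C8-O7 rises to a double bond and C8-C5 drops to a single bond. At the saddle point C2, O7, C8 and C5 form a ring of four atoms. The product has a new carbon centre at C5, with four carbon neighbours: the two methyl groups, C8 and C2. C8 is now the carbon of a primary amide, bearing O7 and the amino group, and C2 is now an imine carbon attached directly to C5.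

The geometries come from B3LYP-D3(BJ)/def2-SVP; the barriers, electronic energies in the gas phase, count from the minimum at the reactant end of the path. At B3LYP-D3(BJ)/def2-SVP this step's barrier is 41.4 kcal/mol, at ωB97M-V/def2-TZVP 42.2 kcal/mol: a move by +0.8 kcal/mol. The class's own record, 82 steps computed alike: a median move of +1.4 kcal/mol, eight of ten from -0.2 kcal/mol to +2.8 kcal/mol: this step lies inside that span. Here the allowance outweighs the class's median move, +1.4 kcal/mol; the barrier at ωB97M-V/def2-TZVP of a next step computed alike is estimated by its barrier at B3LYP-D3(BJ)/def2-SVP with the class's median added, give or take 1.6 kcal/mol: the sum lay that near in eight of ten or more of the steps counted. Left as it stands, this step's 41.4 kcal/mol at B3LYP-D3(BJ)/def2-SVP lies 0.8 kcal/mol from its barrier at ωB97M-V/def2-TZVP; the sum with the median, 42.8 kcal/mol, is 0.6 kcal/mol off, within the allowance. The 82 steps counted include this step.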